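Bonds to make in `O=[N+]([O-])c1cccc([C:2]#[N+:6][S-:5])c1.C[C:1]#[C:7]Br>>C[c:1]1[c:2](-c2cccc([N+](=O)[O-])c2)[n:6][s:5][c:7]1Br`: C2-C1 and S5-C7. Bonds to break outright: none on the list. C2-N6 and C1-C7 are triple bonds as drawn and each ends up as a ring bond of the product, so those two atom pairs stay joined and change order.

Now the partners, for later me. One partner, `O=[N+]([O-])c1cccc([C:2]#[N+:6][S-:5])c1`, is a chain of three atoms: C2 triple-bonded to N6, and N6 singly bonded to S5. N6 has a formal plus and S5 a formal minus. C2 also carries a benzene ring, and a nitro group stands meta to that attachment point. The other partner, `C[C:1]#[C:7]Br`, is an alkyne with a methyl group on C1 and a bromine on C7.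

So the ends of the chain are C2 and S5, and the ends of the triple bond are C1 and C7. Each end of one partner has to find an end of the other. The product, `C[c:1]1[c:2](-c2cccc([N+](=O)[O-])c2)[n:6][s:5][c:7]1Br`, tells which pairing this is: C2 bonds to C1, and S5 bonds to C7. Walking round the product: C1 with its methyl, C2 with its aryl group, N6, S5, C7 with its bromine, and back to C1. The product is a five-membered ring, an isothiazole, with sulfur and nitrogen as neighbours. N6 and S5 carry no formal charge as drawn there. The nitro group keeps its own formal charges and has no bond on the list of changes. Both new bonds belong to the same step, so there is one saddle point to ask about. What does it cost to reach it?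

Each number in a solvent rests on single points at the gas-phase geometries, in electronic energy at B3LYP-D3(BJ)/def2-SVP, and is set against the gas phase; the barrier is counted from the complex of the two partners; up to 0.5 kcal/mol counts as about the same. For this step the calculation gives a barrier of 19.6 kcal/mol in the gas phase. For acetonitrile, the conductor-like model lowers the barrier by 0.3 kcal/mol; SMD leaves it unchanged to the tenth of a kcal/mol: both count as about the same as in the gas phase. For toluene, the conductor-like model lowers the barrier by 0.1 kcal/mol; SMD raises it by 0.3 kcal/mol: both count as about the same as in the gas phase. Between the two solvents in the conductor-like model the barrier differs by 0.2 kcal/mol, which counts as about the same. The charges are IAO charges. The labelled atoms are, as drawn, C2, N6 and S5 of the chain and C1 and C7 of the alkyne; C2-C1 and S5-C7 form at them, and C2-N6 and C1-C7 are the two triple bonds that change order. At the transition state the labelled atoms bear about as much charge, signs aside, as at the reactant end of the path. In every 100 steps computed alike whose labelled atoms bear about as much charge, signs aside, at the transition state, acetonitrile in the conductor-like model lowers the barrier in 46, raises it in 18 and leaves it about the same in 36: this step belongs to the 36 with about the same barrier; in SMD acetonitrile leaves this step's barrier about the same.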